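Notes to self on `C[N+:1](C)([O-:7])[CH:8]1CC(C(F)F)(C(F)F)[CH2:6]1>>C[N:1](C)[OH:7].FC(F)C1(C(F)F)C[CH:8]=[CH:6]1`: H6-O7 has to form, H6-C6 has to break, C8-N1 has to break. The step drawn here, read from left to right, is a Cope elimination.

Reading the left side. N1 carries a formal plus charge and holds two methyl groups, O7 and the ring carbon C8. O7 carries the formal minus charge and is bonded to N1 alone. C8 is part of a four-membered ring, and its ring neighbour C6 holds H6. C6 is also bonded to the ring carbon that bears two difluoromethyl groups, and the fourth ring atom is a methylene carbon joined to C8. C8 keeps its own hydrogen, and C6 keeps its second one.

Reading the right side. There are two molecules now. In one, O7 holds the former H6 and is still bonded to N1, which keeps its two methyl groups, and both formal charges are gone. In the other, the four-membered ring is still there, with both difluoromethyl groups on their carbon, and C6-C8 rises to a double bond. One bond forms and two break, and all three touch either H6 or C8. The atoms to track: H6, moving from C6 to O7; N1, parting from C8; and C6 and C8, the two ring carbons joined by the new double bond.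

Ground rules for what comes: unless something else is named, barriers are counted from the minimum at the reactant end of the path and given in electronic energy, in the gas phase, at B3LYP-D3(BJ)/def2-SVP. For the bonds, charges are IAO charges and bond orders are Wiberg bond orders in the IAO basis.

Watch H6-O7, H6-C6 and C8-N1 at a stop on the path. 26% into the stretch of the path in which the bonds change, the electronic energy at B3LYP-D3(BJ)/def2-SVP in the gas phase stands at 17.9 kcal/mol above the minimum at the reactant end of the path; H6-O7 is 1.58 Å long (bond order 0.16), H6-C6 is 1.14 Å long (0.76), C8-N1 is 1.92 Å long (0.60).

How high is the transition state? The calculation finds a barrier that comes to 24.0 kcal/mol above the minimum at the reactant end of the path, in electronic energy at B3LYP-D3(BJ)/def2-SVP in the gas phase. Beside it stands a barrier that comes to 31.1 kcal/mol above the minimum at the reactant end of the path, in electronic energy at ωB97M-V/def2-TZVP//B3LYP-D3(BJ)/def2-SVP in the gas phase.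

Where does the transition state lie in the stretch? 36% of the stretch of the path in which the bonds change lies before the transition state. And judged by the bond orders, what is its position? Early or late is judged here by the bond orders: on average the three forming and breaking bonds have come 54% of their way at the transition state (early under 40%, late over 60%), which makes it central; the place on the way, in per cent of the stretch, is a second measure.

Do H6-O7 and H6-C6 change together or one after the other? Along the path H6-O7 and H6-C6 change together. And where along the stretch does C8-N1 change? C8-N1 is half changed at 36% of the stretch of the path in which the bonds change. Along the path the bonds change in one stage.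

Now H6-O7, H6-C6 and C8-N1 once more, at a second stop. 77% into the stretch of the path in which the bonds change, the electronic energy at B3LYP-D3(BJ)/def2-SVP in the gas phase stands at 15.6 kcal/mol above the minimum at the reactant end of the path; H6-O7 is 0.99 Å long (bond order 0.79), H6-C6 is 1.97 Å long (0.07), C8-N1 is 2.43 Å long (0.12). The path goes on beyond the point at 77% of that stretch: the energy there is still 7.2 kcal/mol above the minimum at the product end of the path. For the whole step there is a reaction energy that comes to 8.4 kcal/mol between the minima at the two ends of the path, in electronic energy at B3LYP-D3(BJ)/def2-SVP in the gas phase.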